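The forecaster pictured four electrons moving around the ring of `CC(=O)[C:6]1=[CH:8][C:4](=O)[C@@H:1]1F>>CC(=O)/[C:6]([CH:8]=[C:4]=O)=[CH:1]\F`. The reactant holds a four-membered ring of carbon atoms. C1 carries the fluorine and a hydrogen, C4 the carbonyl oxygen, C6 the acetyl group and C8 a hydrogen, while C6 and C8 share the ring double bond. The step drawn here, read from left to right, is an electrocyclic ring opening of a cyclobutenone to a vinylketene. As drawn, C4-C1 breaks. C4-C8 and C6-C1 each rise to a double bond, and C8-C6 drops to a single bond.

What would make this opening easy or hard? The forecaster reasoned that the carbonyl at C4 would already weaken the neighbouring ring bond. It reasoned that the ketene end would take up the moving electrons well. The forecaster argued that the acetyl group on C6 could stabilise developing electron density and would lower the barrier somewhat. The fluorine on C1 should rotate outward and should make that carbon easier to flatten.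

And how far must the breaking bond stretch at the top of the climb? The forecaster expected it to be drawn out well beyond a single bond and to be still short of severed. What would the transition state look like as a whole? The forecaster reasoned that the ring would be only partly opened and the new double bonds only partly formed. It thought that the energy released would pull the structure toward the reactant side, and it concluded that the transition state would be central.

Each of these claims needs its number, and the energies need a reference. Barriers are counted from the minimum at the reactant end of the path; unless something else is named they are given in enthalpy, in the gas phase, at PBE0-D3(BJ)/def2-TZVP//B3LYP-D3(BJ)/def2-SVP. Between the two ends of the path, the calculation has a reaction energy in enthalpy between the minima at the two ends of the path at PBE0-D3(BJ)/def2-TZVP//B3LYP-D3(BJ)/def2-SVP in the gas phase that comes to -3.9 kcal/mol. How high is the climb between them? The computed path has a barrier of 20.8 kcal/mol in enthalpy above the minimum at the reactant end of the path at PBE0-D3(BJ)/def2-TZVP//B3LYP-D3(BJ)/def2-SVP in the gas phase. The blind forecast of 26.0 kcal/mol for the barrier in enthalpy above the minimum at the reactant end of the path at PBE0-D3(BJ)/def2-TZVP//B3LYP-D3(BJ)/def2-SVP in the gas phase was 5.2 kcal/mol too high.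

Is there anything on the way up besides one saddle point? The path runs in one stage. That saddle point has a single imaginary frequency of 595i cm-1.

Now the distance. The optimised structures have C4-C1 measuring 1.57 Å at the reactant end of the path and C4-C1 measuring 2.07 Å at the transition state. The forecast of 2.12 Å for C4-C1 was 0.05 Å too long, which counts as a hit.

A distance alone leaves two things to ask: where the charge sits, and how much bonding remains. The bond orders are of Wiberg's kind, in the IAO basis and the charges are IAO charges, at B3LYP-D3(BJ)/def2-SVP. Does charge collect on either carbon of the breaking bond? The starting structure has C4 with a charge of 0.36 e at the reactant end of the path, with C1 with a charge of 0.12 e. The saddle point has C4 with a charge of 0.38 e at the transition state, with C1 with a charge of 0.07 e.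

What of the bonding around the ring at that point? The structure carries a C4-C1 bond order of 0.43, beside a C4-C8 bond order of 1.32. Across the ring stand a C6-C1 bond order of 1.27 and a C8-C6 bond order of 1.40. C4-C1 has covered 55% of the way to its product bond order. The blind forecast that the transition state would be central holds: the saddle point is central.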